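`CCOC(=O)[C@H:3]1[CH2:9][C:2](OC)=[N:1]1`

Start with the bonds that have to be made and broken, here C9-C3, C9-C2, N1-C3 and C2-N1, in this reaction: `CCOC(=O)[C@H:3]1[CH2:9][C:2](OC)=[N:1]1>>CCOC(=O)/[CH:3]=[N:1]\[C:2](OC)=[CH2:9]`. C9-C3 breaks. C9-C2 rises to a double bond, N1-C3 rises to a double bond, and C2-N1 drops to a single bond. Look at the left side: you have a four-membered ring. The ester group stands on C3, the methoxy group on C2. On the right side the ring is gone, and you have an open chain. As drawn, from left to right, this step is a four-electron ring opening of a 1-azetine.

So what do you need to ask? How high is the barrier of this step? And when somebody quotes "the barrier", which number do they mean? One saddle point carries several correct numbers, and you will meet them in turn.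

Let us agree on the convention: barriers are counted from the reactant at its lowest located minimum; unless something else is named they are given in electronic energy, in the gas phase, at ωB97M-V/def2-TZVP//B3LYP-D3(BJ)/def2-SVP. For the bare saddle point the calculation gives a barrier of 38.4 kcal/mol in electronic energy above the reactant at its lowest located minimum at ωB97M-V/def2-TZVP//B3LYP-D3(BJ)/def2-SVP in the gas phase. What does zero-point energy do to that figure? You get a barrier of 36.6 kcal/mol in electronic energy with zero-point energy above the reactant at its lowest located minimum at ωB97M-V/def2-TZVP//B3LYP-D3(BJ)/def2-SVP in the gas phase. And enthalpy? Here you read a barrier of 36.5 kcal/mol in enthalpy above the reactant at its lowest located minimum at ωB97M-V/def2-TZVP//B3LYP-D3(BJ)/def2-SVP in the gas phase.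

The free energy of activation is the free energy of the transition state minus that of the reactant, the quantity from which a rate constant is worked out. Which free energy, though? Two choices remain open: the treatment of the low modes and the standard state. The plain version comes out as a barrier of 37.3 kcal/mol in free energy (harmonic, 1 atm) above the reactant at its lowest located minimum at ωB97M-V/def2-TZVP//B3LYP-D3(BJ)/def2-SVP in the gas phase. Treat the low modes differently and the calculation has a barrier of 36.9 kcal/mol in free energy (low modes after Grimme, 1 atm) above the reactant at its lowest located minimum at ωB97M-V/def2-TZVP//B3LYP-D3(BJ)/def2-SVP in the gas phase. Change the standard state and you arrive at a barrier of 37.3 kcal/mol in free energy (harmonic, 1 M) above the reactant at its lowest located minimum at ωB97M-V/def2-TZVP//B3LYP-D3(BJ)/def2-SVP in the gas phase. With both choices made that way, the saddle point stands at a barrier of 36.9 kcal/mol in free energy (low modes after Grimme, 1 M) above the reactant at its lowest located minimum at ωB97M-V/def2-TZVP//B3LYP-D3(BJ)/def2-SVP in the gas phase.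

Where does the step lead? The step shows a 7.5 kcal/mol reaction energy in electronic energy between the minima at the two ends of the path at B3LYP-D3(BJ)/def2-SVP in the gas phase. The path has a 12.6 kcal/mol reaction energy in electronic energy between the minima at the two ends of the path at ωB97M-V/def2-TZVP//B3LYP-D3(BJ)/def2-SVP in the gas phase.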